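The forecaster could see the structures, the bonds that change, the level and the medium, and it saw no number of the calculation. I start from the same place, with the step as drawn: `CN(C)[C@H]1[C@H](C=O)[C@@H:9]2[C:1](=O)[O:8][C@H:4]1[CH:5]=[CH:3]2>>O=[C:1]=[O:8].CN(C)[C@H]1[C@H](C=O)[CH:9]=[CH:3][CH:5]=[CH:4]1`.

As drawn, from left to right, this step is a retro-Diels-Alder loss of carbon dioxide from the bicyclic adduct of a 2-pyrone and an alkene.

Reading the left side: C9 and C4 are the two bridgeheads of the bicyclic skeleton, and three bridges of two atoms each join them. One bridge is the lactone unit, with C1 bonded to C9, O8 bonded to C4, and a carbonyl oxygen on C1. The second bridge is the alkene, with C3 on C9 and C5 on C4. The third bridge holds two saturated ring carbons: the one on C9 bears the formyl group, and the one on C4 bears the dimethylamino group.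

Two bonds break, C9-C1 and C4-O8. On the right, C1 and O8 leave as carbon dioxide, where O8-C1 rises to a double bond. In the ring that stays, C9-C3 rises to a double bond, C5-C4 rises to a double bond, and C3-C5 drops to a single bond. That ring has six members, and the formyl and dimethylamino groups stay on neighbouring carbons.

The forecaster reasoned that the formyl group near C9 should stabilize electron density developing at C9 as C9-C1 lengthened. It expected C9-C1 to be the more advanced of the two breaking bonds, and it guessed a length for that bond on those grounds. The forecaster thought C4-O8 shorter and stiffer by nature, and it expected that bond to lag. It guessed a smaller stretched length for C4-O8 than for C9-C1. Both bonds would be moderately stretched and the diene partly formed; the forecaster pictured the saddle point in the central region of the path. The forecaster argued that conjugation through the aldehyde and the amino substituent should lower the barrier slightly relative to the parent system, but it was mistaken about the conjugation: both groups sit on saturated carbons, so neither is conjugated with the forming diene. It guessed a single figure for the barrier from that argument.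

Now the calculation, with the lengths to begin with. For the carbon-carbon bond, the optimised structures have C9-C1 measuring 1.53 Å at the reactant end of the path and C9-C1 measuring 1.77 Å at the transition state. The forecast of 2.25 Å for C9-C1 turned out 0.48 Å too long.

Over at the lactone oxygen, the geometry gives C4-O8 measuring 1.45 Å at the reactant end of the path and C4-O8 measuring 2.21 Å at the transition state. The forecast of 2.05 Å for C4-O8 turned out 0.16 Å too short.

Next, the electrons. By bond order is meant the Wiberg bond order in the IAO basis, by charge the IAO charge, at B3LYP-D3(BJ)/def2-SVP. The two breaking bonds carry a bond order of 0.61 for C9-C1 at the transition state and a bond order of 0.26 for C4-O8. Around the ring, the three bonds among C9, C3, C5 and C4 have a bond order of 1.26 for C9-C3, a bond order of 1.42 for C5-C4 and a bond order of 1.45 for C3-C5. The departing unit has a bond order of 1.51 for O8-C1. On the oxygen, the calculation has a charge of -0.34 e on O8 at the reactant end of the path and a charge of -0.45 e on O8 at the transition state. The carbon of that unit has a charge of 0.51 e on C1 at the reactant end of the path and a charge of 0.52 e on C1 at the transition state.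

How far has each breaking bond come? C9-C1 has made 35% of its change in bond order, and C4-O8 has made 72% of its change in bond order. On average the two breaking bonds stand at 53% of their change in bond order, with a synchronicity of 0.66 at the transition state. C4-O8 is further along than C9-C1 at the transition state. The blind forecast that C9-C1 would lead and C4-O8 would lag does not hold. Along the path C4-O8 changes before C9-C1, and along the path the bonds change in one stage. The blind forecast that the transition state would be central holds: the saddle point is central.

Now the energies. Unless something else is named, an energy here is an electronic energy at ωB97M-V/def2-TZVP on geometries from B3LYP-D3(BJ)/def2-SVP in the gas phase and a barrier is counted from the minimum at the reactant end of the path. For the step as a whole there is a reaction energy of -6.8 kcal/mol at ωB97M-V/def2-TZVP//B3LYP-D3(BJ)/def2-SVP in the gas phase, in electronic energy, between the minima at the two ends of the path.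

How high is the climb to the saddle point? On the geometries optimised at B3LYP-D3(BJ)/def2-SVP, the saddle point's and those of the minima on both sides, the barrier in electronic energy above the minimum at the reactant end of the path in the gas phase comes to 30.1 kcal/mol at B3LYP-D3(BJ)/def2-SVP, 29.6 kcal/mol at B3LYP/6-31G(d), 27.6 kcal/mol at B3LYP-D3(BJ)/def2-TZVP, 35.4 kcal/mol at PBE0-D3(BJ)/def2-SVP and 37.2 kcal/mol at ωB97M-V/def2-TZVP. The blind forecast of 31.0 kcal/mol for the barrier in electronic energy above the minimum at the reactant end of the path at ωB97M-V/def2-TZVP//B3LYP-D3(BJ)/def2-SVP in the gas phase turned out 6.2 kcal/mol too low.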